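Which bonds change between the labelled atoms in `[H]/N=[C:5](\C)[N:3](N)/[C:2](C)=[N:8]/C>>[H]/N=[C:5](\C)[N:8](C)/[C:2](C)=[N:3]/N`?

C5-N8 has to be made and N3-C5 has to be broken. The steps of one class all share one pattern of changing bonds between the same elements; in this step a carbon-nitrogen bond forms, a carbon-nitrogen bond breaks, a carbon-nitrogen single bond becomes a double bond and a carbon-nitrogen double bond becomes a single bond; the members are steps that start from one molecule, taken from a public data set and computed anew. For the class it counts which bonds change and which of them share an atom, nothing else in the molecule; no member has more than 9 non-hydrogen atoms.

The reactant is a neutral open chain with N3 at its centre. N3 bears an amino group and has single bonds to C2 and C5. C5 carries a methyl group and a double bond to a nitrogen that holds one hydrogen. C2 carries a methyl group and a double bond to N8, and N8 has two neighbours, C2 and its methyl carbon. N3 and N8 are both attached to C2, so the two nitrogens stand one atom apart, and C5 is the atom that passes from one to the other. Nothing is added or lost, and reactant and product are isomers. At the saddle point C5, N3, C2 and N8 form a ring of four atoms. N3-C2 rises to a double bond, and C2-N8 drops to a single bond. In the product, N8 bears its methyl group, C2 and C5, all by single bonds, and N3 bears the amino group and a double bond to C2.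

The two barriers are taken from the minimum at the reactant end of the path; one level serves throughout, B3LYP-D3(BJ)/def2-SVP in the gas phase, for geometries and harmonic frequencies too; in this class one molecule passes through the saddle point. No vibration is ever at rest; what all of them keep at absolute zero is the zero-point energy, and its change enters the barrier. A correction of -1.8 kcal/mol leads from this step's barrier of 42.7 kcal/mol in electronic energy to 40.9 kcal/mol with zero-point energy. Over 76 counted steps of the class: a median correction of -2.2 kcal/mol, -3.1 kcal/mol to -1.5 kcal/mol for four in five; this step's correction lies inside that range. To estimate a further step of this class, take 2.2 kcal/mol off its electronic barrier and expect to be within 0.9 kcal/mol, as for at least four in five counted steps. What the median correction gives here, 40.5 kcal/mol, misses the computed 40.9 kcal/mol by 0.4 kcal/mol: inside the margin.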